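Two bonds have to be made in `C/[N+:1]([O-:5])=[CH:6]/c1ccccc1Cl.FC(F)[C:9]#[CH:3]>>C[N:1]1[O:5][CH:3]=[C:9](C(F)F)[C@@H:6]1c1ccccc1Cl`: C6-C9 and O5-C3. Nothing drawn has to break outright, and that claim deserves a check against the atoms. As drawn, from left to right, this step is a 1,3-dipolar cycloaddition of a nitrone to an alkyne.

Read the left side with suspicion. N1 carries a methyl group and a formal positive charge, O5 carries a formal negative charge, and C6, double-bonded to N1, carries a hydrogen and a phenyl ring with chlorine beside the point of attachment. In the alkyne, C3 is the terminal carbon with its hydrogen, and C9 carries the difluoromethyl group. The drawing therefore pairs O5 with C3 and C6 with C9. In the drawn product, C6-N1 drops to a single bond and C9-C3 drops to a double bond. The formal charges are gone from the product as drawn, and it holds a five-membered ring.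

A drawing carries no energies and no distances, and those are what a sceptic asks for. The setting, unless another is named: electronic energy, B3LYP-D3(BJ)/def2-SVP, the gas phase, with a barrier measured from the complex of the two partners. The bond orders are of Wiberg's kind, in the IAO basis.

How far apart do C6 and C9 stand, and O5 and C3, near the reactant end? 3% of the way along the stretch of the path in which the bonds change, the electronic energy at B3LYP-D3(BJ)/def2-SVP in the gas phase lies 7.8 kcal/mol above the complex of the two partners; C6-C9 measures 2.69 Å (bond order 0.05), O5-C3 measures 2.41 Å (0.08).

Now the saddle point. Where does the transition state lie? The transition state lies at 42% of the stretch of the path in which the bonds change. What do C6-C9 and O5-C3 measure at that place? 42% of the way along the stretch of the path in which the bonds change, the electronic energy at B3LYP-D3(BJ)/def2-SVP in the gas phase lies 16.3 kcal/mol above the complex of the two partners; C6-C9 measures 2.26 Å (bond order 0.30), O5-C3 measures 2.00 Å (0.38).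

How high is the climb? The calculation gives a 16.3 kcal/mol barrier at B3LYP-D3(BJ)/def2-SVP in the gas phase, in electronic energy, above the complex of the two partners. Beside it stands a 17.7 kcal/mol barrier at ωB97M-V/def2-TZVP//B3LYP-D3(BJ)/def2-SVP in the gas phase, in electronic energy, above the complex of the two partners.

Is this transition state early or late, judged by the bond orders of the two forming bonds? At the transition state the two forming bonds stand, on average, at 32% of their change in bond order; under 40% counts as early and over 60% as late, so it is early; the per cent of the stretch measures something else, the place on the way. The path has a single stage.

C6 and C9 are the atoms to inspect once more, with O5 and C3 beside them. What do those two contacts measure near the far end of the stretch? 97% of the way along the stretch of the path in which the bonds change, the electronic energy at B3LYP-D3(BJ)/def2-SVP in the gas phase lies 26.4 kcal/mol below the complex of the two partners; C6-C9 measures 1.63 Å (bond order 0.91), O5-C3 measures 1.41 Å (1.03). At 97% of that stretch the path is not yet at its end: the energy there lies 14.1 kcal/mol above the minimum at the product end of the path. The step as a whole comes with a -40.5 kcal/mol reaction energy at B3LYP-D3(BJ)/def2-SVP in the gas phase, in electronic energy, between the minima at the two ends of the path.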